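`C[c:9]1[n:4][n:11][cH:1][n:2][n:6]1.N#CC[CH:5]=[CH2:8]>>C[C@:9]12[N:4]=[N:11][C@H:1]([N:2]=[N:6]1)[CH2:8][C@@H:5]2CC#N`

`C[c:9]1[n:4][n:11][cH:1][n:2][n:6]1.[CH2:5]=[CH2:8]>>C[C@@:9]12[N:4]=[N:11][C@@H:1]([N:2]=[N:6]1)[CH2:8][CH2:5]2`

The two reactions drawn here belong to one class: read from left to right, each is a Diels-Alder reaction of an azine with an alkene or allene.

What stays the same in the cyanomethyl member and the hydrogen member is the azine, a methyl tetrazine: a six-membered ring of four nitrogens and two carbons. C9 carries the methyl group and C1 carries a hydrogen. Between them run N4 and N11 on one side of the ring, N2 and N6 on the other. The partner in each case is an alkene with C5 and C8 as its two double-bonded carbons, and C8 is a plain methylene end. Two bonds form in both reactions: C9-C5 and C1-C8. C5-C8 drops to a single bond. N4-N11 and N6-N2 rise to double bonds, and C9-N4, C9-N6, N2-C1 and N11-C1 drop to single bonds. The one group that changes sits on C5. The cyanomethyl member has a cyanomethyl group there, a methylene carrying a cyano group; the hydrogen member has a hydrogen there, and its alkene is ethene. The group therefore stands directly on an atom that takes on a new bond, with the cyano group one methylene away from that atom. Each product is a bicycle with C9 and C1 as bridgeheads, joined through N4 and N11, through N2 and N6, and through C5 and C8.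

For either member a barrier is the height above the separated molecules; at 1.0 kcal/mol or less a gap counts as too close to call; each structure is the one optimised at B3LYP-D3(BJ)/def2-SVP, whatever the level of its energy; all barriers here are electronic energies in the gas phase.

At B3LYP-D3(BJ)/def2-SVP, the cyanomethyl member has a barrier of 11.4 kcal/mol and the hydrogen member one of 8.6 kcal/mol, a gap of 2.8 kcal/mol with the hydrogen member as the lower.

For the cyanomethyl member the barrier at B3LYP-D3(BJ)/def2-TZVP is 14.7 kcal/mol, for the hydrogen member it is 11.4 kcal/mol; the hydrogen member's is the lower by 3.3 kcal/mol.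

The barriers move by +3.3 kcal/mol for the cyanomethyl member and by +2.8 kcal/mol for the hydrogen member between B3LYP-D3(BJ)/def2-SVP and B3LYP-D3(BJ)/def2-TZVP; the gap between the two, counted as the hydrogen member's barrier less the cyanomethyl member's, changes from -2.8 kcal/mol to -3.3 kcal/mol, by 0.5 kcal/mol.

Across 319 counted pairs of 277 reactions in this class, a gap moves by 0.7 kcal/mol in the median where a barrier moves by 4.3 kcal/mol (sizes alone), and by 1.4 kcal/mol or less in eight pairs of ten; the order that is called at B3LYP-D3(BJ)/def2-SVP, in 193 pairs, stands at B3LYP-D3(BJ)/def2-TZVP in 151, is turned round in none and is too close to call in 42; the class's count takes in this pair too.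

Where a further pair of the class comes in, carry the gap over from B3LYP-D3(BJ)/def2-SVP to B3LYP-D3(BJ)/def2-TZVP unchanged and allow 1.4 kcal/mol, which covers eight cases of ten; against a gap's 0.7 kcal/mol, a barrier's own median move is 4.3 kcal/mol: twice as much or more; how true either level is lies outside these numbers.

With 0.5 kcal/mol, the move of this pair's gap lies within the allowance of 1.4 kcal/mol; the order of the two holds, with the hydrogen member the lower at B3LYP-D3(BJ)/def2-SVP as at B3LYP-D3(BJ)/def2-TZVP.

How often such an estimate holds was counted on some computed cases of the class; for further cases it may hold less often.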